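At the reactant end of the path, before any bond has started to change, two molecules are present: `[BH3-][NH3+]` and `C/N=C/C1CCC1`. The step as drawn, with labels on the reacting atoms, is `[BH3-:9][NH3+:4].C/[N:5]=[CH:7]/C1CCC1>>[BH2:9][NH2:4].C[NH:5][CH2:7]C1CCC1`.

As drawn, from left to right, this step is a transfer of two hydrogens from an amine borane to an imine.

What does the amine borane bring? Its boron atom, B9, carries three hydrogens, and its nitrogen atom, N4, carries three as well. B9 and N4 are bonded directly to each other. They bear no carbon groups at all: only hydrogens and each other. As drawn, B9 has a formal negative charge and N4 a formal positive one. Two of the six hydrogens react: H9 on B9 and H4 on N4.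

What does the imine bring? Its double bond joins N5 to C7. N5 bears a methyl group and has no hydrogen as drawn. C7 bears one hydrogen and a cyclobutyl group. That group is a ring of four carbon atoms, and the drawn product keeps it intact.

Where does each reacting hydrogen go? H4 moves from N4 to N5: the H4-N4 bond breaks and the H4-N5 bond forms. H9 moves from B9 to C7: the B9-H9 bond breaks and the H9-C7 bond forms. So two bonds form and two break, all in the same step.

What becomes of the bond between N5 and C7? C7-N5 drops to a single bond.

How do the hydrogen counts stand at the four atoms? N4 goes from three hydrogens to two, and B9 from three to two. N5 goes from none to one, and C7 from one to two.

What is left at the product end? B9 and N4 are still joined, each with two hydrogens, and the formal charges of the reactant are absent from the drawing of `[BH2:9][NH2:4]`. N5 now carries the methyl group, the former H4 and C7. C7 carries the cyclobutyl group, the former H9 and its original hydrogen. That molecule is the amine `CNCC1CCC1`.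

A bond's progress is the share made of its change in Wiberg bond order from end to end of the path; the energies, electronic, in the gas phase, at B3LYP-D3(BJ)/def2-SVP, count from the complex of the two partners.

18.9 kcal/mol is the barrier, -16.2 kcal/mol the reaction energy.

The saddle point in numbers: H4-N5 1.29 Å (bond order 0.44), H9-C7 1.62 Å (bond order 0.26), H4-N4 1.29 Å (bond order 0.46) and B9-H9 1.33 Å (bond order 0.66).

At the saddle point the four forming and breaking bonds have come 36% of their way on the mean; its class, 36 steps computed alike, has a median of 38%, with eight of ten from 36% to 41%: this step lies at the lower edge of that span.

These steps split at their median reaction energy, -19.1 kcal/mol: the more downhill half has its saddle points at a median of 38%, the other half at 38%: in this class the two halves do not part clearly; this step is of the less downhill half.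

The 87 classes computed alike, cut in three by their median reaction energies: in the most downhill third (-107.9 kcal/mol to -31.5 kcal/mol) the classes' saddle points lie at a median of 27%, in the middle third at 39%, in the third at the uphill end (-9.5 kcal/mol to +39.7 kcal/mol) at 51%; this step's class, at -19.1 kcal/mol, is of the middle third; for related steps textbooks know this direction, the more downhill the earlier the saddle point, as the Hammond postulate.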